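What could be seen before any calculation, and what stayed hidden? Visible were the two reactants, `[O:9]=[CH2:2]` and `C[CH:5]([OH:4])[CH2:3]N`, the two products, `C[CH:5]=[O:4]` and `N[CH2:3][CH2:2][OH:9]`, and the bonds that change. Hidden were every energy, every length and every bond order at the saddle point.

The drawn structures say this much. C2-C3 forms and O9-H4 forms. C3-C5 breaks and H4-O4 breaks. C5-O4 rises to a double bond, and C2-O9 drops to a single bond. The reacting atoms O9, C2, C3, C5, O4 and H4 make a ring of six atoms at the transition state. C3 carries the amino group, and C5 carries a methyl group.

What did the forecaster make of that? The forecaster reasoned that no acid or base is present to carry charge, so that C3 would have to take on carbanion-like character at the transition state. It thought the amino group on C3 would offer scant help, and it thought the methyl group on C5 would steady the emerging carbonyl group only mildly. Breaking a carbon-carbon single bond in a neutral cyclic arrangement was expected to be costly, so the forecaster expected a demanding climb. The forecaster judged the reaction to be close to thermoneutral and saw the same types of bond exchanged on both sides, so it expected a central transition state. For the two carbon-carbon distances it guessed that both would be stretched beyond a normal bond, and that C2-C3 would be the somewhat longer of the two.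

The energies are electronic energies at B3LYP-D3/TZVP in the gas phase, each side as the set optimised it, each molecule on its own: the energies and the saddle point come from the RGD1 data set, which assigned the saddle point to this reaction with a trained classifier and reports no path followed from it at a DFT level. Ours are the bond orders (Wiberg, IAO basis) and the IAO charges, at B3LYP-D3(BJ)/def2-SVP on the set's geometries.

What has to be known about the geometry? The carbon-carbon distances come up for inspection, and the optimised saddle point has C2-C3 at 2.26 Å at the transition state. On that distance, the forecast of 2.20 Å for C2-C3 came out 0.06 Å too short, which counts as a hit. The bond that gives C3 away is the next to ask about, and the same structure shows C3-C5 at 2.40 Å. The forecast of 2.10 Å for C3-C5 came out 0.30 Å too short. The guess that C2-C3 would be the longer of the two did not hold. Where does the hydrogen stand between its two oxygens? The structure places O9-H4 at 1.31 Å and H4-O4 at 1.12 Å.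

A length alone does not tell how much of a bond remains. What do the bond orders add? For the two bonds that break, the bond order of H4-O4 at the transition state, 0.52, is larger than that of C3-C5, 0.33. For the two that form, the bond order of C2-C3 at the transition state, 0.39, and that of O9-H4, 0.34, are about the same. The two carbon-oxygen bonds appear as C5-O4 with a bond order of 1.35 at the transition state and C2-O9 with a bond order of 1.44.

How far has each bond come, as a share of its own change? Of the carbon-carbon pair, C3-C5 has made 65% of its change in bond order, and C2-C3 has made 40% of its change in bond order. Of the pair at hydrogen, O9-H4 has made 39% of its change in bond order, and H4-O4 has made 40% of its change in bond order. Over the whole set, the four forming and breaking bonds have made 46% of their change in bond order on average. As to where the saddle point lies between the two sides, the blind forecast that the transition state would be central holds: the transition state is central.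

What remains is the energy. How do the two sides compare? The calculation gives a reaction energy of -5.4 kcal/mol. At this level it puts the reaction further downhill than the forecaster's guess of close to thermoneutral. For the way back it yields a reverse barrier of 59.4 kcal/mol above the separate products. And how high is the forward climb? The computed answer is a barrier of 54.0 kcal/mol above the separate reactants. Regarding this height, the blind forecast of 43.0 kcal/mol for the barrier came out 11.0 kcal/mol too low. A second calculation, at the more reliable ωB97M-V/def2-TZVP//B3LYP-D3(BJ)/def2-SVP and with each molecule at its lowest located minimum, gives this step a forward barrier of 64.8 kcal/mol.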